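`C[C:6](=[O:7])[O:9][C@H:3]1CC[CH2:8]1`

Three bonds have to be made or broken, H8-O7, H8-C8 and C3-O9, and the labels sit on the atoms of the reaction as drawn: `C[C:6](=[O:7])[O:9][C@H:3]1CC[CH2:8]1>>C[C:6]([OH:7])=[O:9].C1C[CH:8]=[CH:3]1`. As drawn, from left to right, this step is an ester pyrolysis (syn elimination of an acid from a carboxylic or carbonic ester).

The starting material, `C[C:6](=[O:7])[O:9][CH:3]1CC[CH2:8]1`, is the acetate ester of cyclobutanol. Its ring has four carbons, all joined by single bonds. C3 is the ring carbon that carries the ester oxygen O9, and it also bears one hydrogen. C8 is a ring methylene directly bonded to C3, and H8 is one of its two hydrogens. The two remaining ring carbons are plain methylenes and have no bond on the list of changes. On the acyl side, C6 is the carbonyl carbon: it bears a methyl group, a double bond to O7 and a single bond to O9. The ring carries no other substituent, and C3 and C8 bear no groups beyond those named.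

Now the changes, atom by atom. H8 leaves C8, so the bond H8-C8 breaks. The carbonyl oxygen O7 picks up that hydrogen, and the new bond H8-O7 forms. At the other end of the ester group, C3-O9 breaks, and that takes the acyl unit off the ring. So two bonds break and one forms, while three others change order. C8-C3 rises to a double bond, and the ring keeps its four carbons. O9-C6 rises to a double bond, and C6-O7 drops to a single bond. The two oxygens trade roles: O7, the carbonyl oxygen of the ester, ends as the hydroxyl oxygen of acetic acid, `C[C:6](=[O:9])[OH:7]`, and O9, the link to the ring, ends as the carbonyl oxygen of that acid. The ring leaves as cyclobutene, `[CH:8]1=[CH:3]CC1`. One molecule goes in and two come out. At the saddle point the reacting atoms form a ring of six atoms, running through H8, O7, C6, O9, C3 and C8.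

At B3LYP-D3(BJ)/def2-SVP in the gas phase: electronic energies, counted from the minimum at the reactant end of the path; a bond's progress is the share made of its change in Wiberg bond order between the path's two ends. The barrier comes to 48.1 kcal/mol, the reaction energy to +16.2 kcal/mol. The saddle point in numbers: H8-O7 1.29 Å (bond order 0.38), H8-C8 1.32 Å (bond order 0.45) and C3-O9 2.04 Å (bond order 0.33). The 54 steps of its class, computed alike, have a median of 53% for how far the three forming and breaking bonds have come at the saddle point, and eight of ten lie between 50% and 55%; here it is 55% on the mean: this step lies at the upper edge of that span. Cut in two at their median reaction energy, +9.6 kcal/mol, these steps part so: the less uphill half has its saddle points at a median of 52%, the other half at 54%: in this class the two halves do not part clearly; this step is of the more uphill half. Taken class by class, 87 classes computed alike: the classes' saddle points lie at a median of 27% in the third with the most downhill median reaction energies (-107.9 kcal/mol to -31.5 kcal/mol), 39% in the middle third, 51% in the third at the uphill end (-9.5 kcal/mol to +39.7 kcal/mol); this step's class, at +9.6 kcal/mol, belongs to the last third; for related steps textbooks know this direction, the more downhill the earlier the saddle point, as the Hammond postulate.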